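Start with what you can read straight off the drawings. Take the molecule `C[N+:9](=[CH2:7])[N-:3]C(=O)C(F)(F)F`. One end of its three-atom chain is C7, a methylene carbon with nothing on it but hydrogens. The middle atom, N9, carries a methyl group and the positive charge. The other end is N3, which carries the negative charge and a trifluoroacetyl group. Now take its partner, `Fc1c(F)c(F)c([C:4]#[CH:5])c(F)c1F`. Its triple bond joins C4, which bears a pentafluorophenyl ring, to C5, which bears a hydrogen.

What can these two molecules do? Each end of the chain has to find one carbon of the triple bond, and there are two ways to line them up. One is the substituted carbon at carbon path, drawn as `C[N+:9](=[CH2:7])[N-:3]C(=O)C(F)(F)F.Fc1c(F)c(F)c([C:4]#[CH:5])c(F)c1F>>C[N:9]1[CH2:7][C:4](c2c(F)c(F)c(F)c(F)c2F)=[CH:5][N:3]1C(=O)C(F)(F)F`. There C7-C4 forms and N3-C5 forms. The other is the substituted carbon at nitrogen path, drawn as `C[N+:9](=[CH2:7])[N-:3]C(=O)C(F)(F)F.Fc1c(F)c(F)c([C:4]#[CH:5])c(F)c1F>>C[N:9]1[CH2:7][CH:5]=[C:4](c2c(F)c(F)c(F)c(F)c2F)[N:3]1C(=O)C(F)(F)F`. There C7-C5 forms and N3-C4 forms. Both products contain a five-membered ring with two neighbouring nitrogens. On both paths, C7-N9 drops to a single bond. The names tell you where the ring-bearing carbon ends up: beside a carbon on one path, beside a nitrogen on the other.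

What would you guess from the drawing alone? The forecaster reasoned that the path joining C7 to C4 would place the pentafluorophenyl group away from the trifluoroacetyl group. It reasoned that the new double bond between C4 and C5 would be conjugated with the ring and with the acylated nitrogen. The forecaster thought that the rival path would force C4 and its ring against N3 and the trifluoroacetyl group. It judged that the ring there would be unable to stabilize the partial charge building at C4, a premise that is probably mistaken, since the ring is bonded directly to C4 and can conjugate with it. The forecaster expected that the substituted carbon at carbon path would have the lower barrier, and it guessed a definite size for that gap.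

The level is ωB97M-V/def2-TZVP//B3LYP-D3(BJ)/def2-SVP in the gas phase, the energies are given in electronic energy and a barrier is counted from the separated molecules, unless something else is named. The blind forecast that the substituted carbon at carbon path would have the lower barrier does not hold: the barrier in electronic energy above the separated molecules at ωB97M-V/def2-TZVP//B3LYP-D3(BJ)/def2-SVP in the gas phase on the substituted carbon at carbon path, 10.2 kcal/mol, is higher than that on the substituted carbon at nitrogen path, 8.3 kcal/mol. On the size of the gap, the blind forecast of 2.0 kcal/mol for the gap by which the substituted carbon at carbon path would lie below the other, both barriers taken in electronic energy above the separated molecules at ωB97M-V/def2-TZVP//B3LYP-D3(BJ)/def2-SVP in the gas phase, came out 3.9 kcal/mol too large.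

What do the two transition states look like? You need lengths and bond orders for that, and bond orders are Wiberg bond orders in the IAO basis, at B3LYP-D3(BJ)/def2-SVP. Start with the substituted carbon at carbon path. Its saddle point shows 2.24 Å for C7-C4 and 2.24 Å for N3-C5 at the transition state of the substituted carbon at carbon path. C7-C4 has made 31% of its change in bond order, and N3-C5 has made 24% of its change in bond order.

Now turn to the substituted carbon at nitrogen path. There the optimised structure has 2.03 Å for C7-C5 and 2.74 Å for N3-C4 at the transition state of the substituted carbon at nitrogen path. C7-C5 has made 41% of its change in bond order, and N3-C4 has made 10% of its change in bond order. At the transition state of the substituted carbon at nitrogen path, C7-C5 is further along than N3-C4.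

Where do these saddle points sit along the way from reactants to products? The transition state is early in both paths.

Now set the two paths side by side. The substituted carbon at nitrogen path is favoured over the substituted carbon at carbon path, of the paths computed. In the calculation, the barrier in electronic energy above the separated molecules at ωB97M-V/def2-TZVP//B3LYP-D3(BJ)/def2-SVP in the gas phase of the substituted carbon at carbon path lies 1.9 kcal/mol above that of the substituted carbon at nitrogen path.

What about the two products? The reaction energy in electronic energy between the separate, relaxed molecules of the two sides at ωB97M-V/def2-TZVP//B3LYP-D3(BJ)/def2-SVP in the gas phase on the substituted carbon at nitrogen path, -59.4 kcal/mol, and that on the substituted carbon at carbon path, -59.8 kcal/mol, are about the same.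

The method behind the geometries offers its own pair of barriers, and the barrier in electronic energy above the separated molecules at B3LYP-D3(BJ)/def2-SVP in the gas phase on the substituted carbon at carbon path, 5.5 kcal/mol, is higher than that on the substituted carbon at nitrogen path, -0.2 kcal/mol.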